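The structures are `COC[C:2]1=[CH:1]CCC1.C[C:3](=[O:7])[O:8][OH:4]>>COC[C@:2]12CCC[C@H:1]1[O:4]2.C[C:3]([OH:7])=[O:8]`. The first reactant holds a five-membered ring. Its double bond runs between C2, which bears a methoxymethyl group, and C1, which bears one hydrogen. In the second reactant, O4 carries H4 and is bonded to O8. O8 sits on C3, which also carries the doubly bonded O7 and a methyl group. Three bonds form: C2-O4, C1-O4 and H4-O7. Two break: O4-H4 and O4-O8. C2-C1 drops to a single bond, C3-O7 drops to a single bond, and O8-C3 rises to a double bond. The new organic product on the right holds a three-membered ring fused to the five-membered ring. The step drawn here, read from left to right, is an epoxidation of an alkene by a peracid (the Prilezhaev reaction).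

The forecaster reasoned that the alkyl substitution on the double bond should lower the barrier. The forecaster reasoned that the methoxymethyl group would offset part of that effect. The forecaster expected the hydrogen transfer from O4 to O7 to lag, so C1-O4 should change before O4-H4. The forecaster inferred from the expected release of energy that the transition state would be early. The forecaster pictured a distinct later phase for the hydrogen transfer, so the path should run in two stages.

Unless something else is named, an energy here is an electronic energy at B3LYP-D3(BJ)/def2-SVP in the gas phase and a barrier is counted from the complex of the two partners. The bond orders are of Wiberg's kind, in the IAO basis and the charges are IAO charges. Consider O4 and its neighbours C1, C2 and O8: at 26% of the stretch of the path in which the bonds change, the electronic energy at B3LYP-D3(BJ)/def2-SVP in the gas phase is 13.9 kcal/mol above the complex of the two partners, with C2-O4 at 2.22 Å (bond order 0.18), C1-O4 at 2.23 Å (0.20), H4-O7 at 1.69 Å (0.12), O4-H4 at 1.00 Å (0.74), O4-O8 at 1.75 Å (0.62).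

Where does the transition state lie? The transition state comes at 33% of the stretch of the path in which the bonds change. The calculation gives a barrier of 23.7 kcal/mol at ωB97M-V/def2-TZVP//B3LYP-D3(BJ)/def2-SVP in the gas phase, in electronic energy, above the complex of the two partners. The energy profile along the path itself has a barrier of 14.3 kcal/mol at B3LYP-D3(BJ)/def2-SVP in the gas phase, in electronic energy, above the complex of the two partners. The blind forecast of 15.0 kcal/mol for the barrier in electronic energy above the complex of the two partners at B3LYP-D3(BJ)/def2-SVP in the gas phase lies 0.7 kcal/mol over the calculated value and counts as a hit. For the position of the saddle point, the blind forecast that the transition state would be early holds: the several forming and breaking bonds have made 24% of their change in bond order at the transition state, on average: by that measure (under 40% early, over 60% late) it is early; where it lies on the way, in per cent of the stretch, is another measure.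

Do the bonds change together or one after the other? Along the path C1-O4 and C2-O4 change together. On O4-O8, O4-O8 is half changed at 37% of the stretch of the path in which the bonds change. Concerning C1-O4 and O4-H4, the blind forecast that C1-O4 would change before O4-H4 along the path holds: along the path C1-O4 changes before O4-H4. And what of the two bonds to H4? Along the path H4-O7 and O4-H4 change together, and for the second of these, O4-H4 is half changed at 86% of the stretch of the path in which the bonds change. The blind forecast that the path would run in two stages does not hold: the path has a single stage.

Turn now to H4 and its partners O4 and O7: at 98% of the stretch of the path in which the bonds change, the electronic energy at B3LYP-D3(BJ)/def2-SVP in the gas phase is 35.3 kcal/mol below the complex of the two partners, with C2-O4 at 1.60 Å (bond order 0.80), C1-O4 at 1.58 Å (0.84), H4-O7 at 1.04 Å (0.67), O4-H4 at 1.57 Å (0.18), O4-O8 at 2.36 Å (0.02). At 98% of that stretch the path is not yet at its end: the energy there lies 25.3 kcal/mol above the minimum at the product end of the path. The step as a whole carries a reaction energy of -60.6 kcal/mol at B3LYP-D3(BJ)/def2-SVP in the gas phase, in electronic energy, between the minima at the two ends of the path.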